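`Brc1ccc(CC[S@H+:8][SiH2-:1])cc1>>Brc1ccc(CC[S:8][SiH3:1])cc1`

`COc1cccc(CC[S@@H+:8][SiH2-:1])c1>>COc1cccc(CC[S:8][SiH3:1])c1`

Read from left to right, both reactions drawn here are of one class: each is a shift of a hydrogen from sulfur to silicon in the Lewis adduct of a silylene with a single thiol molecule, the second half of the insertion into the S-H bond, computed in the gas phase.

One swap separates the two drawings: the ring substituent. The 4-bromophenyl member has a bromine atom on the ring carbon para to the side chain; the 3-methoxyphenyl member has a methoxy group on a ring carbon meta to it. Everything else is the same, and these notes cover both at once from here. Each reactant is an aryl ring on a two-carbon chain ending in S8, and S8 holds H8 and Si1. Formal charges as drawn: plus on S8, minus on Si1, which also carries two hydrogens of its own. The reacting atoms are these three: H8 leaves S8 and lands on Si1. Si1-H8 forms, S8-H8 breaks. Si1 and S8 stay bonded on both sides of the arrow, and the chain and ring keep all their bonds. Note for later: the changed group stands on no atom whose bonds change, and on no neighbour of one. Two methylene carbons and the ring lie between it and S8. Products: neutral silyl sulfides, with S8 holding Si1 and the chain, and Si1 holding three hydrogens, the former H8 among them.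

Gaps of 1.0 kcal/mol or less are left uncalled; the kind of energy and the medium stay the same throughout: electronic energy, in the gas phase; the energies at both levels rest on the geometries optimised at B3LYP-D3(BJ)/def2-SVP; the zero of both barriers is the reactant at its lowest located minimum.

At B3LYP-D3(BJ)/def2-SVP, the 4-bromophenyl member has a barrier of 14.8 kcal/mol and the 3-methoxyphenyl member one of 16.1 kcal/mol: the two lie 1.3 kcal/mol apart, and the 4-bromophenyl member has the lower barrier.

At B3LYP-D3(BJ)/def2-TZVP the calculation gives 16.6 kcal/mol for the 4-bromophenyl member and 17.6 kcal/mol for the 3-methoxyphenyl member; with 1.0 kcal/mol between the two, the barriers are too close to call.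

The change from B3LYP-D3(BJ)/def2-SVP to B3LYP-D3(BJ)/def2-TZVP moves the 4-bromophenyl member's barrier by +1.8 kcal/mol and the 3-methoxyphenyl member's by +1.5 kcal/mol; taken as the 3-methoxyphenyl member's barrier less the 4-bromophenyl member's, the gap is +1.3 kcal/mol at B3LYP-D3(BJ)/def2-SVP and +1.0 kcal/mol at B3LYP-D3(BJ)/def2-TZVP, a move of 0.3 kcal/mol.

Among 123 counted pairs that 117 reactions of the class form, the median size of a barrier's move is 1.3 kcal/mol, that of a gap's move 0.2 kcal/mol; 0.4 kcal/mol or less is the move of eight gaps in ten; of the 50 pairs with a called gap at B3LYP-D3(BJ)/def2-SVP the order is the same at B3LYP-D3(BJ)/def2-TZVP for 41, the other way round for none and too close to call for 9; the class's count takes in this pair too.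

Where a further pair of the class comes in, carry the gap over from B3LYP-D3(BJ)/def2-SVP to B3LYP-D3(BJ)/def2-TZVP unchanged and allow 0.4 kcal/mol, which covers eight cases of ten; a single barrier is another matter: its median move, 1.3 kcal/mol, is at least twice the gap's, 0.2 kcal/mol; none of these numbers says how accurate either level is.

For this pair the gap's move is 0.3 kcal/mol: within the 0.4 kcal/mol that covers eight cases of ten; the order of the two is called at B3LYP-D3(BJ)/def2-SVP and too close to call at B3LYP-D3(BJ)/def2-TZVP.

How often such an estimate holds was counted on some computed cases of the class; for further cases it may hold less often.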